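How high is the barrier when this ring gives up its nitrogen atoms, and what margin should I keep for a further step of the same class?

Look at the drawing first, at the groups on and beside the reacting atoms: `CCOC(=O)[C:7]1=[CH:3][C@H:4](C)[N:8]=[N:6][CH2:1]1>>CCOC(=O)[C:7](/[CH:3]=[CH:4]/C)=[CH2:1].[N:8]#[N:6]`. The step drawn here, read from left to right, is a retro-Diels-Alder loss of dinitrogen from a 3,6-dihydropyridazine to a diene.

In the reactant, C4 carries a methyl group and one hydrogen and is a stereocentre. C1 is a methylene carbon with two hydrogens. C7, bonded to C1, bears the ethyl ester group, and C3, bonded to C4, bears one hydrogen. The six-membered ring runs C7, C3, C4, N8, N6, C1, with double bonds drawn at C7-C3 and N8-N6.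

Two bonds break, C4-N8 and C1-N6, and this opens the ring. N6-N8 rises to a triple bond in the departing dinitrogen. C3-C7 drops to a single bond, while C4-C3 and C7-C1 each rise to a double bond. In the open-chain diene, C1 is a methylene end and C4 bears the methyl group and one hydrogen.

Measured from the reactant at its lowest located minimum, the two barriers share one level, B3LYP-D3(BJ)/def2-SVP in the gas phase, which also gave geometries and harmonic frequencies; in this class one molecule passes through the saddle point. The energy that vibrations keep at absolute zero, the zero-point energy, differs between starting point and saddle point: that difference is added to the electronic barrier. This step's barrier: 7.8 kcal/mol in electronic energy, 6.1 kcal/mol with zero-point energy; the correction is -1.7 kcal/mol. Counted over 337 of the class's steps, the correction has a median of -1.8 kcal/mol; the middle four fifths reach from -2.0 kcal/mol to -1.6 kcal/mol; the step told here lies inside that range. Taking 1.8 kcal/mol off the electronic barrier of each of these steps gave the one with zero-point energy to within 0.2 kcal/mol in at least four cases in five: the margin to keep. For this step the median correction gives 6.0 kcal/mol, the computed barrier 6.1 kcal/mol: a gap of 0.1 kcal/mol, inside the margin.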